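Here is the step as drawn, and your starting point is the groups on its reacting atoms: `N#CC[N+:9]([B-:7](F)(F)[CH2:1][CH:4]=[CH2:2])=[CH2:8]>>N#CC[N:9]([B:7](F)F)[CH2:8][CH2:2][CH:4]=[CH2:1]`. As drawn, from left to right, this step is a transfer of the allyl group from boron to the imine carbon within the adduct of an allylborane with an imine, over a ring of six, giving an aminoborane. What does the boron carry? B7 has a negative formal charge and bears two fluorine atoms, the nitrogen N9 and an allyl group. That group runs from the methylene carbon C1 through C4 to the terminal carbon C2, with a double bond joining C4 and C2. And the nitrogen? N9 has a positive formal charge. It bears B7, a cyanomethyl group and a double bond to the methylene carbon C8. Which bonds change? C2-C8 forms and C1-B7 breaks. C2-C4 drops to a single bond, C4-C1 rises to a double bond, and N9-C8 drops to a single bond. What does the product bear that is new? C8 now links N9 to C2, C1 is a terminal methylene carbon, and B7 keeps its two fluorine atoms and N9, with a formal charge on neither B7 nor N9. Gas phase, electronic energies, barriers from the reactant at its lowest located minimum; the geometries come from B3LYP-D3(BJ)/def2-SVP. From M06-2X/def2-TZVP to ωB97M-V/def2-TZVP this step's barrier goes from 6.2 kcal/mol to 6.7 kcal/mol: by +0.5 kcal/mol. The median move among 192 steps of its class computed alike is +0.9 kcal/mol; eight of ten are found in the span from +0.5 kcal/mol to +1.2 kcal/mol: this step lies at the lower edge of that span. Add the class's median to a barrier at M06-2X/def2-TZVP: in eight of ten or more of these steps the sum lay within 0.4 kcal/mol of the barrier at ωB97M-V/def2-TZVP; on a next step of the class allow for as much. Before anything is added, this step's two barriers stand 0.5 kcal/mol apart; after the median is added the sum, 7.1 kcal/mol, stands 0.4 kcal/mol away, within the allowance. This step is one of the 192 steps counted.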